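Bonds to make and break in `CC[C:8](C(=O)OC)=[N+:2]=[N-:9].C1[CH:5]=[CH:4]1>>CC[C@:8]1(C(=O)OC)[N:2]=[N:9][C@@H:4]2C[C@H:5]12`: C8-C5 and N9-C4 are the two that form, and no bond breaks outright. As drawn, from left to right, this step is a 1,3-dipolar cycloaddition of a diazo compound to an alkene.

Start with the diazo compound. C8 carries an ethyl group and a methyl ester group, with the carbonyl carbon bonded straight to C8, and it has no hydrogen. Its remaining bond is the double bond to N2. N2 is the middle atom of the diazo unit and is drawn with the plus charge; N9 is the terminal atom, drawn with the minus charge and bonded to N2 alone.

The alkene is cyclopropene, a three-membered ring of C4, C5 and one methylene carbon. C4 and C5 each carry one hydrogen and are joined by the ring's double bond. As drawn, these two carbons bear identical groups, so the labels C4 and C5 are interchangeable in the reactant.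

The reacting ends are C8 and N9 on the diazo unit, and C5 and C4 on the alkene. C8-N2 drops to a single bond, and C5-C4 drops to a single bond. N2-N9 is drawn double on both sides of the arrow, and the formal charges on N2 and N9 are gone from the product.

New in the product is a five-membered ring of C8, N2, N9, C4 and C5, fused to the three-membered ring through C4 and C5. C8 now bears the ethyl group, the ester group, N2 and C5. C4 bears its hydrogen, N9, C5 and the methylene carbon, and C5 bears its hydrogen, C8, C4 and the methylene carbon.

Gas phase, electronic energies, barriers from the separated molecules; the geometries come from B3LYP-D3(BJ)/def2-SVP. From M06-2X/def2-TZVP to ωB97M-V/def2-TZVP this step's barrier goes from 12.0 kcal/mol to 10.5 kcal/mol: by -1.5 kcal/mol. In its class, 633 steps computed alike, the same change comes to -1.5 kcal/mol in the median and to between -2.0 kcal/mol and -0.9 kcal/mol in eight of ten: this step lies inside that span. In eight of ten or more of these steps the class's median, added to the barrier at M06-2X/def2-TZVP, gave the barrier at ωB97M-V/def2-TZVP to within 0.6 kcal/mol: on a next step of the class computed alike allow for that much. For this step too the sum came within the allowance: 10.5 kcal/mol, 0.0 kcal/mol from its barrier at ωB97M-V/def2-TZVP.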